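Exam question: how high is the barrier of this step, and what number does each level give for one and the same saddle point?

In `O=[N+]([O-])c1ccc([N:4]=[N+:6]=[N-:7])cc1`, N4 carries a benzene ring with a nitro group para to N4, and N7 is the terminal nitrogen of the chain N4, N6, N7. In `CN(C)[CH:9]=[CH2:8]`, C9 carries the dimethylamino group and C8 is a methylene end. The product is `CN(C)[C@H:9]1[N:7]=[N:6][N:4](c2ccc([N+](=O)[O-])cc2)[CH2:8]1`. As drawn, from left to right, this step is a 1,3-dipolar cycloaddition of an azide to an alkene. Two bonds form, N4-C8 and N7-C9, and C8-C9 and N4-N6 each drop to a single bond. The product holds a five-membered ring of N4, N6, N7, C9 and C8, with the dimethylamino group on C9 and the nitrophenyl ring on N4.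

At the saddle point the reacting atoms form a ring of five atoms. That saddle point and the minima on both sides were optimised at B3LYP-D3(BJ)/def2-SVP, and each other level named below is a single point on those geometries. Three questions are open. How high is the barrier at each level? What reaction energy does each level give? How large is the shift of each barrier against the level of the geometry?

The barriers come first, and here the level is B3LYP-D3(BJ)/def2-SVP in the gas phase, energies are told in electronic energy and a barrier is measured from the separated molecules, save where something else is named. The calculation finds a barrier that comes to 14.4 kcal/mol above the separated molecules, in electronic energy at B3LYP-D3(BJ)/def2-SVP in the gas phase. The first single point gives a barrier that comes to 17.8 kcal/mol above the separated molecules, in electronic energy at PBE0-D3(BJ)/def2-TZVP//B3LYP-D3(BJ)/def2-SVP in the gas phase. The second brings a barrier that comes to 22.0 kcal/mol above the separated molecules, in electronic energy at ωB97M-V/def2-TZVP//B3LYP-D3(BJ)/def2-SVP in the gas phase. Then comes a pair that shares one name and differs in basis set, starting with a barrier that comes to 19.6 kcal/mol above the separated molecules, in electronic energy at ωB97X-D/def2-SVP//B3LYP-D3(BJ)/def2-SVP in the gas phase. Its partner in the pair has a barrier that comes to 23.2 kcal/mol above the separated molecules, in electronic energy at ωB97X-D/def2-TZVP//B3LYP-D3(BJ)/def2-SVP in the gas phase.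

Now the reaction energies, in the same order. The step from the two molecules to the ring has a reaction energy of -26.0 kcal/mol between the separate, relaxed molecules of the two sides, in electronic energy at B3LYP-D3(BJ)/def2-SVP in the gas phase. The first single point gives a reaction energy of -29.0 kcal/mol between the separate, relaxed molecules of the two sides, in electronic energy at PBE0-D3(BJ)/def2-TZVP//B3LYP-D3(BJ)/def2-SVP in the gas phase. The second brings a reaction energy of -29.5 kcal/mol between the separate, relaxed molecules of the two sides, in electronic energy at ωB97M-V/def2-TZVP//B3LYP-D3(BJ)/def2-SVP in the gas phase. The pair opens with a reaction energy of -32.8 kcal/mol between the separate, relaxed molecules of the two sides, in electronic energy at ωB97X-D/def2-SVP//B3LYP-D3(BJ)/def2-SVP in the gas phase. Its partner has a reaction energy of -26.7 kcal/mol between the separate, relaxed molecules of the two sides, in electronic energy at ωB97X-D/def2-TZVP//B3LYP-D3(BJ)/def2-SVP in the gas phase.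

The third question remains, and the single points answer it in the same order as before. With B3LYP-D3(BJ)/def2-SVP as the reference, PBE0-D3(BJ)/def2-TZVP//B3LYP-D3(BJ)/def2-SVP gives a barrier, counted from the separated molecules, that is 3.4 kcal/mol higher, in electronic energy in the gas phase. For the second single point, with B3LYP-D3(BJ)/def2-SVP as the reference, ωB97M-V/def2-TZVP//B3LYP-D3(BJ)/def2-SVP gives a barrier, counted from the separated molecules, that is 7.6 kcal/mol higher, in electronic energy in the gas phase. Within the pair, the shift of its opening member is this: with B3LYP-D3(BJ)/def2-SVP as the reference, ωB97X-D/def2-SVP//B3LYP-D3(BJ)/def2-SVP gives a barrier, counted from the separated molecules, that is 5.2 kcal/mol higher, in electronic energy in the gas phase. For its partner, with B3LYP-D3(BJ)/def2-SVP as the reference, ωB97X-D/def2-TZVP//B3LYP-D3(BJ)/def2-SVP gives a barrier, counted from the separated molecules, that is 8.8 kcal/mol higher, in electronic energy in the gas phase.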